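`O=[N+]([O-])c1ccc([C:9]#[N+:6][CH2-:4])cc1.FC(F)(F)[C:2]#[N:3]`

Bonds to make, C9-C2 and C4-N3, read straight off the drawn step: `O=[N+]([O-])c1ccc([C:9]#[N+:6][CH2-:4])cc1.FC(F)(F)[C:2]#[N:3]>>O=[N+]([O-])c1ccc([C:9]2=[N:6][CH2:4][N:3]=[C:2]2C(F)(F)F)cc1`. As drawn, from left to right, this step is a 1,3-dipolar cycloaddition of a nitrile ylide to a nitrile. Partner A is `[CH2-:4][N+:6]#[C:9]c1ccc([N+](=O)[O-])cc1`, which bears C4, N6 and C9, and partner B is `[N:3]#[C:2]C(F)(F)F`, which bears C2 and N3. Nothing is drawn as breaking outright. Still, C2-N3 and N6-C9 are each a triple bond on the left and a double bond on the right, and those changes belong to the same step. Now the surroundings of the reacting atoms. C4 is a methylene end with a formal negative charge, bonded to N6, which carries a formal positive charge. C9 bears a benzene ring with a nitro group para to it. C2 bears the trifluoromethyl group. The product contains a five-membered ring.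

That leaves plenty for me to work through. How long are the two new contacts at the saddle point? How far has each one come? Do the bonds change in one go, or in separate stretches of the path? Which partner gives electrons to which? What does it cost to bend each one into shape, and how high is the barrier in the end?

Geometry comes next. The optimised saddle point carries a single imaginary frequency of 195i cm-1 and has 2.24 Å for C9-C2 and 2.54 Å for C4-N3 at the transition state. For comparison, the finished ring has C9-C2 measuring 1.50 Å at the product end of the path and C4-N3 measuring 1.45 Å.

On to progress along the path. By bond order is meant the Wiberg bond order in the IAO basis, by charge the IAO charge, at B3LYP-D3(BJ)/def2-SVP. C9-C2 has covered 22% of the way to its product bond order at the transition state, and C4-N3 has covered 14% of the way to its product bond order. The bond order of C4-N3 at the transition state, 0.16, is smaller than that of C9-C2, 0.26. For the bonds already present, the structure has a C2-N3 bond order of 2.63 at the transition state and a C4-N6 bond order of 1.59. The two forming bonds have made 18% of their change in bond order on average, and the transition state is early. Along the path the bonds change in one stage.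

Now the direction of electron flow. Partner A has given up 0.22 e of charge at the transition state, and partner B has taken up 0.22 e of charge at the transition state. On partner B, the path starts with N3 with a charge of -0.18 e at the reactant end of the path and arrives at N3 with a charge of -0.26 e at the transition state. Orbitals pose the same question for the separate partners: the gap from the HOMO of partner A to the LUMO of partner B at B3LYP-D3(BJ)/def2-SVP, 5.0 eV, is smaller than the gap from the HOMO of partner B to the LUMO of partner A at B3LYP-D3(BJ)/def2-SVP, 8.1 eV.

Energies last. Barriers are counted from the separated molecules; unless something else is named they are given in free energy (harmonic, 1 atm), in the gas phase, at ωB97M-V/def2-TZVP//B3LYP-D3(BJ)/def2-SVP. What does the bending cost? The electronic distortion energy of partner A at B3LYP-D3(BJ)/def2-SVP in the gas phase, 7.6 kcal/mol, and that of partner B, 7.5 kcal/mol, are about the same. Against that stands an electronic interaction energy of -19.7 kcal/mol between the two distorted partners at the transition state at B3LYP-D3(BJ)/def2-SVP in the gas phase. How high is the climb? The calculation gives a 12.0 kcal/mol barrier in free energy (harmonic, 1 atm) above the separated molecules at ωB97M-V/def2-TZVP//B3LYP-D3(BJ)/def2-SVP in the gas phase. And where does the step end? The computed endpoint is a -54.3 kcal/mol reaction energy in free energy (harmonic, 1 atm) between the separate, relaxed molecules of the two sides at ωB97M-V/def2-TZVP//B3LYP-D3(BJ)/def2-SVP in the gas phase.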